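What sits next to the reacting atoms in `COC(=O)[N:2]=[N+:5]=[N-:3].C[C:8](C1OCCO1)=[CH2:1]>>COC(=O)[N:2]1[N:5]=[N:3][CH2:1][C@:8]1(C)C1OCCO1`? N2 carries the ester group, and C8 carries a methyl group and a dioxolane ring, while C1 is a bare methylene end. N5 stands between N2 and N3. Two bonds must form, N2-C8 and N3-C1. The drawn product holds a ring of five atoms. The step drawn here, read from left to right, is a 1,3-dipolar cycloaddition of an azide to an alkene.

What could be said before any calculation? The forecaster reasoned that the ester group on N2 would draw electron density from the azide. It reasoned that the alkene would donate into the azide. The forecaster expected the two groups on C8 to cost energy at the new N2-C8 bond. Part of that cost should be offset by the ester group. The forecaster reasoned that two sigma bonds replacing two pi bonds would make the step downhill. It expected the lost conjugation of the azide and the new quaternary C8 to temper that gain.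

How high is the climb, and where does the count begin? Those questions need a convention: energies are given in electronic energy at ωB97M-V/def2-TZVP//B3LYP-D3(BJ)/def2-SVP in the gas phase and a barrier is counted from the separated molecules, unless something else is named. The calculation arrives at a barrier that comes to 18.6 kcal/mol in electronic energy above the separated molecules at ωB97M-V/def2-TZVP//B3LYP-D3(BJ)/def2-SVP in the gas phase. The blind forecast of 21.0 kcal/mol for the barrier in electronic energy above the separated molecules at ωB97M-V/def2-TZVP//B3LYP-D3(BJ)/def2-SVP in the gas phase lies 2.4 kcal/mol over the calculated value.

Is that starting point beyond question? The reactant end of the path offers another, with a barrier that comes to 23.6 kcal/mol in electronic energy above the complex of the two partners at ωB97M-V/def2-TZVP//B3LYP-D3(BJ)/def2-SVP in the gas phase. How far apart do the two zeros lie? Counted from the complex of the two partners the barrier in electronic energy at B3LYP-D3(BJ)/def2-SVP in the gas phase is 7.6 kcal/mol higher than counted from the separated molecules. One caution: in a basis of this size each partner borrows the other's basis functions once the two are close, which lowers the complex and the transition state by a few kcal/mol against the separated molecules (basis-set superposition).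

What happens to one saddle point when the geometries stay put and only the method of the energy evaluation is exchanged? The barrier in electronic energy above the separated molecules in the gas phase, always with the saddle point and the minima on both sides as optimised at B3LYP-D3(BJ)/def2-SVP, comes to 11.3 kcal/mol at B3LYP-D3(BJ)/def2-SVP, 17.6 kcal/mol at B3LYP/6-31G(d), 15.8 kcal/mol at B3LYP-D3(BJ)/def2-TZVP and 18.6 kcal/mol at ωB97M-V/def2-TZVP. What does each exchange amount to? To start, set against B3LYP-D3(BJ)/def2-SVP, B3LYP/6-31G(d)//B3LYP-D3(BJ)/def2-SVP raises the barrier, counted from the separated molecules, by 6.3 kcal/mol; both barriers are in electronic energy in the gas phase. Then, set against B3LYP-D3(BJ)/def2-SVP, B3LYP-D3(BJ)/def2-TZVP//B3LYP-D3(BJ)/def2-SVP raises the barrier, counted from the separated molecules, by 4.5 kcal/mol; both barriers are in electronic energy in the gas phase.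

Does a continuum medium move the barrier? To begin with one solvent, at B3LYP-D3(BJ)/def2-SVP, in electronic energy, a conductor-like polarizable continuum model of acetonitrile in place of the gas phase raises the barrier, counted from the separated molecules, by 1.4 kcal/mol. Then, at B3LYP-D3(BJ)/def2-SVP, in electronic energy, the SMD (solvation model based on density) continuum model of acetonitrile in place of the gas phase moves the barrier, counted from the separated molecules, by 0.2 kcal/mol: the two values count as about the same. A change of solvent comes next: at B3LYP-D3(BJ)/def2-SVP, in electronic energy, a conductor-like polarizable continuum model of toluene in place of the gas phase moves the barrier, counted from the separated molecules, by 0.8 kcal/mol: the two values count as about the same. And at B3LYP-D3(BJ)/def2-SVP, in electronic energy, the SMD (solvation model based on density) continuum model of toluene in place of the gas phase moves the barrier, counted from the separated molecules, by 0.6 kcal/mol: the two values count as about the same.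

Where does the step lead? The path shows a reaction energy that comes to -25.2 kcal/mol in electronic energy between the minima at the two ends of the path at B3LYP-D3(BJ)/def2-SVP in the gas phase. The same path shows a reaction energy that comes to -29.6 kcal/mol in electronic energy between the minima at the two ends of the path at ωB97M-V/def2-TZVP//B3LYP-D3(BJ)/def2-SVP in the gas phase. The two sides show a reaction energy that comes to -34.5 kcal/mol in electronic energy between the separate, relaxed molecules of the two sides at ωB97M-V/def2-TZVP//B3LYP-D3(BJ)/def2-SVP in the gas phase. The blind forecast of -30.0 kcal/mol for the reaction energy in electronic energy between the separate, relaxed molecules of the two sides at ωB97M-V/def2-TZVP//B3LYP-D3(BJ)/def2-SVP in the gas phase lies 4.5 kcal/mol over the calculated value.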